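`C[C:9](=[O:2])[C@@H:6](c1ccncc1)[SiH3:5]`

Two bonds are at stake, Si5-O2 and Si5-C6, in the reaction `C[C:9](=[O:2])[C@@H:6](c1ccncc1)[SiH3:5]>>C/[C:9]([O:2][SiH3:5])=[CH:6]\c1ccncc1`. As drawn, from left to right, this step is a 1,3-shift of a silyl group from carbon to oxygen. Si5-O2 forms, and Si5-C6 breaks.

What is the starting molecule? The reactant `C[C:9](=[O:2])[C@H:6]([SiH3:5])c1ccncc1` is a ketone. C9 is its carbonyl carbon, double-bonded to O2, and its other two neighbours are a methyl group and C6. O2 has no neighbour but C9.

What sits on C6? This carbon has four different neighbours: C9, Si5, one hydrogen and a pyridine ring. It is a stereocentre as drawn, and the labelled reactant `C[C:9](=[O:2])[C@@H:6](c1ccncc1)[SiH3:5]` gives its configuration.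

What does the migrating group carry? Si5 is the silicon of a silyl group. It bears three hydrogens, and its fourth neighbour in the reactant is C6. The three hydrogens stay on silicon on both sides of the reaction as drawn.

What is the ring? It has six atoms, one of them a nitrogen. It is joined to the rest of the molecule through the ring carbon opposite that nitrogen. Nothing in the ring is redrawn between the two sides of the reaction, and the nitrogen takes part in neither of the two bonds named at the start.

What comes out? The product `C/[C:9](=[CH:6]\c1ccncc1)[O:2][SiH3:5]` is a silyl enol ether, an isomer of the reactant. Si5 is now bonded to O2, which bridges Si5 and C9. C6-C9 rises to a double bond, and C9-O2 drops to a single bond.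

What do the two carbons bear in the product? C9 keeps its methyl group and has O2 as its single-bonded oxygen. C6 keeps its hydrogen and the pyridine ring, and it is no longer a stereocentre, being one end of the new double bond.

What, then, stays in place? The chain of C6, C9 and O2 remains connected throughout, and the silyl group passes from one end of that chain to the other. The methyl group stays on C9, and the ring stays on C6.

Energies are electronic, at B3LYP-D3(BJ)/def2-SVP in the gas phase, counted from the minimum at the reactant end of the path; how far a bond has come means the share made of its change in Wiberg bond order between the path's two ends. This step's barrier is 26.4 kcal/mol and its reaction energy -8.5 kcal/mol. The saddle point has Si5-O2 at 1.95 Å (bond order 0.43) and Si5-C6 at 2.25 Å (bond order 0.40). On the mean the two forming and breaking bonds have come 54% of their way at the saddle point; the 171 steps of its class computed alike show a median of 54%, eight of ten between 52% and 55%: this step lies at that median. Up to a reaction energy of -7.8 kcal/mol, their median, these steps make up the more downhill half, with saddle points at a median of 53%; the other half at 55%: in this class the bonds have come less far at the saddle points of the more downhill steps; this step is of the more downhill half. Its class beside two others computed alike, in the order of their median reaction energies; each gives that median and the median of how far the bonds have come at the saddle points: a 1,3-dipolar cycloaddition of a nitrone to an alkyne, 258 steps: -43.2 kcal/mol, 31%; a 4 pi electrocyclic ring closure of a pentadienyl cation, 185 steps: -20.9 kcal/mol, 29%; this step's class, 171 steps: -7.8 kcal/mol, 54%. Within 2 points of the median of this step's class: there lie eight of ten or more of its steps, and so much a next step of the class has to allow for; less far the more downhill that next step is.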